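The groups at the reacting atoms can be read straight off the drawing: `COC(=O)[N-:1][N+:5](C)=[CH2:9].N#CC[CH:2]=[CH2:7]>>COC(=O)[N:1]1[N:5](C)[CH2:9][CH2:7][C@@H:2]1CC#N`. The step drawn here, read from left to right, is a 1,3-dipolar cycloaddition of an azomethine imine to an alkene.

On the left stand two molecules. One of them, `[CH2:9]=[N+:5](C)[N-:1]C(=O)OC`, is a chain of three atoms, N1, N5 and C9, with a formal charge on each nitrogen. N1 is negative and carries a methoxycarbonyl group, and N5 is positive and carries a methyl group. N5 is drawn with a double bond to C9, a methylene end with hydrogens as its only substituents. The other molecule, `[CH2:7]=[CH:2]CC#N`, is a terminal alkene whose two double-bonded carbons are C2 and C7. C7 is a methylene end, while C2 holds one hydrogen and a cyanomethyl group, so the cyano group stands one carbon removed from the reacting atom. On the right stands a single molecule, `COC(=O)[N:1]1[C@@H:2](CC#N)[CH2:7][CH2:9][N:5]1C`, drawn with no formal charges. It is a saturated five-membered ring with two nitrogens side by side. Two bonds are new: C9-C7 forms, joining the two methylene ends, and N1-C2 forms, joining the negative nitrogen to the alkene carbon that holds the cyanomethyl group. C9-N5 drops to a single bond, and C7-C2 drops to a single bond. In the product, C2 is a stereocentre, drawn with one defined configuration.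

Both reaction energies are differences between the separate, relaxed molecules of the two sides, product side less reactant side; the geometries, the harmonic frequencies and the energies all come from one level, B3LYP-D3(BJ)/def2-SVP in the gas phase; in this class two molecules become one; free energies are for ideal gases at 298.15 K, each species at 1 atm. The electronic reaction energy of this step, -55.2 kcal/mol, becomes -36.6 kcal/mol in free energy: the correction amounts to +18.6 kcal/mol. Two molecules end as one, so free motion has turned into vibration: the entropy term alone comes to +14.8 kcal/mol; beside the entropy term stands +3.8 kcal/mol of zero-point energy and thermal enthalpy. Taking every class together, over 22,021 computed steps in which two molecules become one, none larger than 28 non-hydrogen atoms, around a median of +18.1 kcal/mol, four in five of the corrections lie from +16.1 kcal/mol to +19.7 kcal/mol; so a step of no known class is estimated by its electronic reaction energy plus 18.1 kcal/mol, with 2.0 kcal/mol as the margin. The margin is too narrow for some kinds of joining, though, whose correction is only about 15 kcal/mol. In this class by itself 238 steps are counted: a median correction of +18.7 kcal/mol, with four in five from +17.7 kcal/mol to +19.7 kcal/mol; this step lies inside that range. For a further step of the class: add 18.7 kcal/mol to its electronic reaction energy to obtain the one in free energy; margin 1.0 kcal/mol, that range's farthest reach from its median; the two margins come from how far the corrections scatter; the error of the level itself is in neither. The coarser rule, worked on this step, gives -37.1 kcal/mol where the calculation has -36.6 kcal/mol: 0.5 kcal/mol apart, inside the coarser rule's margin of 2.0 kcal/mol. Worked with the class's median, -55.2 kcal/mol plus 18.7 kcal/mol comes to -36.5 kcal/mol, 0.1 kcal/mol from the computed -36.6 kcal/mol, inside the class's margin of 1.0 kcal/mol; the nearer estimate is the class's.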